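A: The forecaster saw the drawn structures, the list of bonds that change, the method and the medium. It saw no energy, no length, no bond order from the calculation.

B: What do the structures themselves say?

A: The reactant is `N[O:6][C:8](=O)[CH2:2][CH:5]=O`. O6 carries the amino group and is bonded to the ester carbon C8. C8 is bonded to the methylene carbon C2, and C2 to the aldehyde carbon C5. The products are `O=[C:8]=[CH2:2]` and `N[O:6][CH:5]=O`.

B: Then the bookkeeping is short. C5-O6 forms. C2-C5 breaks. C8-O6 breaks. The reacting atoms C2, C8, O6 and C5 close a ring of four atoms at the transition state.

A: Yes. The formyl group passes from carbon to oxygen, and C2 and C8 leave as one fragment.

B: How did the forecaster argue toward a barrier?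

A: The forecaster reasoned that C5 would accept O6 as a nucleophile. It thought the ester carbonyl on C8 could carry the negative charge building on C2. The forecaster argued that the amino group should make O6 a somewhat better nucleophile and leaving group. Against that, it expected poor overlap in a four-centre array with a heavy atom migrating. It also expected the fragmentation to cost energy, so the barrier should be high.

B: And the geometry?

A: The forecaster pictured the new bond C5-O6 as partly made but still long. It expected C8-O6 to be stretched to about the same extent. The forecaster concluded that making and breaking would be comparably advanced, so the transition state should be central.

B: Now the calculation. What does the saddle point look like?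

A: The calculation gives C5-O6 at 1.67 Å and C2-C5 at 2.17 Å and C8-O6 at 1.66 Å at the transition state. For reference, the path starts with C2-C5 at 1.52 Å at the reactant end of the path and C8-O6 at 1.35 Å. The saddle point has a single imaginary frequency of 474i cm-1.

B: Lengths alone tell only part of it. How are bond orders defined here?

A: For the bookkeeping, the bond orders are of Wiberg's kind, in the IAO basis and the charges are IAO charges, at B3LYP-D3(BJ)/def2-SVP. On that footing the calculation gives a C5-O6 bond order of 0.54 at the transition state and a C8-O6 bond order of 0.55. As for the carbon-carbon bond, the bond order of C2-C5 at the transition state, 0.34, is smaller than that of C8-O6, 0.55. The bond that stays in the ketene fragment shows a C2-C8 bond order of 1.35 at the transition state.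

B: And as progress?

A: By the calculation, on average the three forming and breaking bonds stand at 55% of their change in bond order. It also gives a synchronicity of 0.91 at the transition state, and along the path the bonds change in one stage.

B: What happens to the charge on C2?

A: The calculation puts -0.35 e on C2 at the reactant end of the path. At the saddle point it puts -0.49 e on C2 at the transition state.

B: Then the energies. On what convention?

A: Throughout, the level is ωB97M-V/def2-TZVP//B3LYP-D3(BJ)/def2-SVP in the gas phase and the energies are given in electronic energy, unless something else is named; a barrier is counted from the minimum at the reactant end of the path. The calculation gives a barrier of 60.8 kcal/mol in electronic energy above the minimum at the reactant end of the path at ωB97M-V/def2-TZVP//B3LYP-D3(BJ)/def2-SVP in the gas phase. For the whole step it gives a reaction energy of 19.6 kcal/mol in electronic energy between the minima at the two ends of the path at ωB97M-V/def2-TZVP//B3LYP-D3(BJ)/def2-SVP in the gas phase.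

B: Go through the guesses one at a time. The new bond?

A: On that length, the blind forecast of 1.80 Å for C5-O6 at the transition state came out 0.13 Å too long, which counts as a hit.

B: The bond from O6 to the ester carbon?

A: There, the forecast of 1.85 Å for C8-O6 came out 0.19 Å too long.

B: The place of the transition state on the path?

A: On that point, the blind forecast that the transition state would be central holds: this is a central transition state.

B: And the height?

A: On the energy, the blind forecast of 50.0 kcal/mol for the barrier in electronic energy above the minimum at the reactant end of the path at ωB97M-V/def2-TZVP//B3LYP-D3(BJ)/def2-SVP in the gas phase came out 10.8 kcal/mol too low.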